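`CC[C@]1(C(=O)OC)C[C@H:8]2[C:5](=O)[O:6][C@@H:3]1[CH:7]=[CH:2]2>>O=[C:5]=[O:6].CC[C@]1(C(=O)OC)C[CH:8]=[CH:2][CH:7]=[CH:3]1`

`COC(=O)[C@@]1(F)C[C@H:8]2[C:5](=O)[O:6][C@@H:3]1[CH:7]=[CH:2]2>>O=[C:5]=[O:6].COC(=O)[C@@]1(F)C[CH:8]=[CH:2][CH:7]=[CH:3]1`

Taken from left to right as drawn, each of the two reactions is a retro-Diels-Alder loss of carbon dioxide from the bicyclic adduct of a 2-pyrone and an alkene.

The ethyl member and the fluoro member share one skeleton and one set of labelled atoms. On the left-hand side of each stands a single molecule, a six-membered carbon ring spanned by a two-atom bridge of a carbonyl carbon and an oxygen. The bridge runs from C8 through C5 and O6 to C3, and a double bond joins C2, the neighbour of C8, to C7, the neighbour of C3. On the right-hand side of each stand two molecules, carbon dioxide and a six-membered carbon ring with two double bonds. C5 and O6 belong to the carbon dioxide, along with the carbonyl oxygen on C5. The bonds C8-C5 and C3-O6 break. C8-C2 and C7-C3 each rise to a double bond, C2-C7 drops to a single bond, and O6-C5 rises to a double bond. The one changed group is the ethyl group of the ethyl member, which in the fluoro member is a fluorine atom. On both sides of each reaction it stands on the unlabelled ring carbon that also bears the methyl ester group. On the left-hand side that carbon is bonded directly to C3 and linked through a methylene carbon to C8, which places the group next to an atom whose bonds change. On the right-hand side the carbon has the same two neighbours, with C3 and C8 now ends of the two double bonds.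

What is compared throughout is the electronic reaction energy in the gas phase; either member's reaction energy is a difference between the separate, relaxed molecules of the two sides: right-hand side less left-hand side; lower means more negative or less positive, and a lower member is named only where the two differ by more than 1.0 kcal/mol; the same structures, those optimised at B3LYP-D3(BJ)/def2-SVP, are used at both levels.

The reaction energies at M06-2X/def2-TZVP are -2.8 kcal/mol (the ethyl member) and -4.5 kcal/mol (the fluoro member), so that the fluoro member lies 1.7 kcal/mol lower.

The ethyl member's reaction energy at ωB97M-V/def2-TZVP amounts to -1.0 kcal/mol, the fluoro member's to -3.2 kcal/mol; the fluoro member's reaction energy is the lower of the two, by 2.2 kcal/mol.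

On paper, the fluoro member's reaction forwards and the ethyl member's backwards add up to an exchange, whose energy is the fluoro member's reaction energy less the ethyl member's.

As the level changes, the ethyl member's reaction energy shifts by +1.8 kcal/mol, the fluoro member's by +1.3 kcal/mol; that takes the difference from -1.7 kcal/mol to -2.2 kcal/mol: a change of 0.5 kcal/mol.

In this class, where 115 pairs of 117 reactions are counted, one reaction energy shifts by 1.5 kcal/mol and a pair's difference by 0.2 kcal/mol (median sizes); in eight pairs out of ten the difference changes by 0.4 kcal/mol at most; for the 62 pairs that can be ranked at M06-2X/def2-TZVP, the ranking at ωB97M-V/def2-TZVP is the same in 58, reversed in none and too close to call in 4; the pairs counted for the class include this pair.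

On a further pair from this class, carry the difference at M06-2X/def2-TZVP over unchanged; eight times out of ten the difference at ωB97M-V/def2-TZVP lies within 0.4 kcal/mol of that; in 58 of the 62 ranked pairs the lower member stays the same; one reaction energy alone shifts by 1.5 kcal/mol in the median, at least double the 0.2 kcal/mol of a difference; whether either level is right in itself, these counts do not say.

The rule, applied to this pair, misses by 0.5 kcal/mol, outside the 0.4 kcal/mol allowed; the fluoro member stays the lower member, at M06-2X/def2-TZVP and at ωB97M-V/def2-TZVP.

How often such an estimate holds was counted on some computed cases of the class; for further cases it may hold less often.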